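The bonds come straight off the drawing `C1CC1[C@H:1]1[N:5]=[CH:9][CH2:4]1>>C1CC1/[CH:1]=[N:5]\[CH:9]=[CH2:4]`: C4-C1 breaks, N5-C1 rises to a double bond, C4-C9 rises to a double bond and C9-N5 drops to a single bond. The step drawn here, read from left to right, is a four-electron ring opening of a 1-azetine.

What exactly is there to work with? The reactant `[CH:9]1=[N:5][C@H:1](C2CC2)[CH2:4]1` holds a four-membered ring with one nitrogen in it, and a cyclopropyl group hangs on that ring. Going round the ring, C1 is joined to N5, N5 is double-bonded to C9, C9 is joined to C4, and C4 is joined back to C1. The cyclopropyl group stands on C1. C4 and C1 are neighbours in the ring, so breaking C4-C1 opens it. The product `[CH2:4]=[CH:9]/[N:5]=[CH:1]\C1CC1` is an open chain: the cyclopropyl group is on C1, C1 is double-bonded to N5, N5 is singly bonded to C9, and C9 is double-bonded to C4, the methylene end. The cyclopropyl ring appears intact on both sides of the arrow.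

A drawing of two ends leaves the real questions open. How high does the path go between them? Where on the path does the transition state stand? How far has the breaking bond stretched at chosen points along the way? Does the change of the bonds come in a single stage, or does it divide?

Each of these needs a yardstick, and a sceptic wants the yardsticks named at the outset. For the state of a bond, the bond orders are of Wiberg's kind, in the IAO basis and the charges are IAO charges. For heights, energies are given in electronic energy at B3LYP-D3(BJ)/def2-SVP in the gas phase, unless something else is named, and a barrier is counted from the minimum at the reactant end of the path.

The atoms to watch on the climb are C4 and C1. At 28% of the stretch of the path in which the bonds change the electronic energy at B3LYP-D3(BJ)/def2-SVP in the gas phase is 30.9 kcal/mol above the minimum at the reactant end of the path, with C4-C1 at 2.01 Å (bond order 0.76).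

Now the top of the climb: where is it? The transition state comes at 45% of the stretch of the path in which the bonds change. How high is it? The calculation puts it at a 35.9 kcal/mol barrier in electronic energy above the minimum at the reactant end of the path at B3LYP-D3(BJ)/def2-SVP in the gas phase. Does that height rest on one method alone? Beside it stands a 39.4 kcal/mol barrier in electronic energy above the minimum at the reactant end of the path at ωB97M-V/def2-TZVP//B3LYP-D3(BJ)/def2-SVP in the gas phase.

How is the place of that saddle point to be read? Judged by how far the bond changes have come, the transition state is central. And where does the breaking bond reach the midpoint of its change? C4-C1 is half changed at 48% of the stretch of the path in which the bonds change. Does the stretch divide? Along the path the bonds change in one stage.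

Beyond the saddle point, the bond to read again is C4-C1. At 72% of the stretch of the path in which the bonds change the electronic energy at B3LYP-D3(BJ)/def2-SVP in the gas phase is 26.0 kcal/mol above the minimum at the reactant end of the path, with C4-C1 at 2.36 Å (bond order 0.23).

One check remains: the point at 72% of that stretch is not the path's end: its energy stands 35.3 kcal/mol above the minimum at the product end of the path. The step as a whole has a reaction energy in electronic energy between the minima at the two ends of the path at B3LYP-D3(BJ)/def2-SVP in the gas phase that comes to -9.3 kcal/mol.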